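What does exchanging the alkylating partner of the substrate do to the barrier and to the transition state of the reaction?

One thing changes between the two reactions: the partner, bromoethane in `O(c1ccc(cc1OC)-c1cc2c([n:1]c1)c(OC1CCCCC1)sn2)C.C[CH2:7][Br:6]>>c1(-c2ccc(c(OC)c2)OC)c[n+:1]([CH2:7]C)c2c(c1)nsc2OC1CCCCC1.[Br-:6]` and the fluorobenzyl bromide `c1c(ccc(F)c1)[CH2:7][Br:6]` in the other member. The change is the substituent on C7. In bromoethane C7 carries a methyl group; in fluorobenzyl bromide it carries a phenyl ring with fluorine para to C7. C7 is a methylene carbon bonded to Br6 in both partners, and of the reacting atoms it alone belongs to the change. The substrate, with its cyclohexyloxy and dimethoxyphenyl groups, is identical in the two reactions, and its ring nitrogen N1 has the same neighbours in both. In each reaction the N1-C7 bond forms and the C7-Br6 bond breaks. Each product has a positive formal charge on N1 and a bromide anion beside it; one product bears an ethyl group on N1, the other a fluorobenzyl group. Each step is a displacement of halide from an alkyl halide by the ring nitrogen of a pyridine-type ring.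

Two things are open. How high is the barrier in each member? And what do the two changing bonds look like at each transition state?

On the energies, the scale is gas-phase electronic energy, from the complex of both partners, where nothing else is named. Both energies and geometries come from a neural network potential, OrbMol v2. In the calculation, going from the bromoethane member to the fluorobenzyl bromide member lowers the barrier by 5.1 kcal/mol, from 31.2 kcal/mol to 26.1 kcal/mol. The path was traced from one starting conformer.

The substituent stands on C7, the one atom shared by both changing bonds. The bond to ask about is the forming N1-C7 bond, and then the breaking C7-Br6 bond. How long is each of them in the two computed structures? For these two bonds, the two members are about the same in the N1-C7 distance and the C7-Br6 distance, all at the transition state. The potential aims to copy ωB97M-V/def2-TZVPD.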